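What is the barrier of the step `CN(C)/[CH:4]=[CH:3]/[CH:8]=[CH2:6].N#C[C:7]#[CH:2]>>CN(C)[C@H:4]1[CH:3]=[CH:8][CH2:6][C:7](C#N)=[CH:2]1`, and what does its value depend on?

The dimethylamino group sits on C4, one end of the four-carbon chain C4, C3, C8, C6. The other end, C6, is a methylene end. In the other molecule the cyano group sits on C7, and C2 carries a hydrogen atom. The drawn product shows two new bonds, C6-C7 and C4-C2, which close a six-membered ring. C8-C3 rises to a double bond, while C6-C8 and C3-C4 drop to a single bond and C2-C7 drops from a triple to a double bond. As drawn, from left to right, this step is a Diels-Alder reaction with an alkyne as the dienophile.

From these structures the forecaster reasoned that the dimethylamino group would raise the highest occupied orbital of the diene. It reasoned that the cyano group would lower the lowest unoccupied orbital of the alkyne. The forecaster concluded that the orbital gap should be small. The forecaster assumed a typical unactivated diene and alkyne pair as its starting value. It expected a push-pull stabilization from the amino and cyano pairing to bring the barrier down from there. For the reaction energy, the forecaster reasoned that two pi bonds would be traded for two sigma bonds while two pi bonds stayed in the ring. It expected some cost from the nitrogen lone pair losing its conjugation with the diene. It mistakenly expected the ring pi bonds to keep their conjugation with the cyano group, though only C2-C7 is conjugated with that group. It thought that leaving out zero-point and thermal corrections would make the value more negative still.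

For the numbers, here the level is ωB97M-V/def2-TZVP//B3LYP-D3(BJ)/def2-SVP in the gas phase, energies are told in electronic energy and a barrier is measured from the separated molecules, save where something else is named. The step then has a barrier of 18.7 kcal/mol in electronic energy above the separated molecules at ωB97M-V/def2-TZVP//B3LYP-D3(BJ)/def2-SVP in the gas phase. The blind forecast of 12.0 kcal/mol for the barrier in electronic energy above the separated molecules at ωB97M-V/def2-TZVP//B3LYP-D3(BJ)/def2-SVP in the gas phase turned out 6.7 kcal/mol too low.

Moving the starting point gives a barrier of 18.9 kcal/mol in electronic energy above the complex of the two partners at ωB97M-V/def2-TZVP//B3LYP-D3(BJ)/def2-SVP in the gas phase. How far apart do the two zeros lie at the level of the geometries? Counted from the complex of the two partners the barrier in electronic energy at B3LYP-D3(BJ)/def2-SVP in the gas phase is 1.3 kcal/mol higher than counted from the separated molecules. The depth of the complex is no sharp number here: in a double-zeta basis close partners borrow each other's basis functions, and that lowers both the complex and the transition state by a few kcal/mol against the separated molecules.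

Which value does each level of theory give on unchanged structures? Keeping the structures of the saddle point and of the minima on both sides as B3LYP-D3(BJ)/def2-SVP gave them, the barrier in electronic energy above the separated molecules in the gas phase is 13.7 kcal/mol at B3LYP-D3(BJ)/def2-SVP, 17.1 kcal/mol at M06-2X/6-311+G(d,p), 11.7 kcal/mol at PBE0-D3(BJ)/def2-SVP and 18.7 kcal/mol at ωB97M-V/def2-TZVP. Step by step, from B3LYP-D3(BJ)/def2-SVP to M06-2X/6-311+G(d,p)//B3LYP-D3(BJ)/def2-SVP the barrier, counted from the separated molecules, rises by 3.4 kcal/mol; both barriers are in electronic energy in the gas phase. In the same comparison, from B3LYP-D3(BJ)/def2-SVP to PBE0-D3(BJ)/def2-SVP//B3LYP-D3(BJ)/def2-SVP the barrier, counted from the separated molecules, falls by 2.0 kcal/mol; both barriers are in electronic energy in the gas phase.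

The continuum media come last. With the first of the two solvents, going from the gas phase to a conductor-like polarizable continuum model of toluene at B3LYP-D3(BJ)/def2-SVP, in electronic energy, moves the barrier, counted from the separated molecules, by 0.4 kcal/mol: the two values count as about the same. Beside that, going from the gas phase to the SMD (solvation model based on density) continuum model of toluene at B3LYP-D3(BJ)/def2-SVP, in electronic energy, moves the barrier, counted from the separated molecules, by 0.3 kcal/mol: the two values count as about the same. The second solvent comes next: going from the gas phase to a conductor-like polarizable continuum model of acetonitrile at B3LYP-D3(BJ)/def2-SVP, in electronic energy, moves the barrier, counted from the separated molecules, by 0.9 kcal/mol: the two values count as about the same. Finally, going from the gas phase to the SMD (solvation model based on density) continuum model of acetonitrile at B3LYP-D3(BJ)/def2-SVP, in electronic energy, lowers the barrier, counted from the separated molecules, by 1.2 kcal/mol.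

Where does the step lead? The path ends with a reaction energy of -60.4 kcal/mol in electronic energy between the minima at the two ends of the path at ωB97M-V/def2-TZVP//B3LYP-D3(BJ)/def2-SVP in the gas phase. The calculation also has a reaction energy of -56.6 kcal/mol in electronic energy between the minima at the two ends of the path at B3LYP-D3(BJ)/def2-SVP in the gas phase. The two sides show a reaction energy of -60.6 kcal/mol in electronic energy between the separate, relaxed molecules of the two sides at ωB97M-V/def2-TZVP//B3LYP-D3(BJ)/def2-SVP in the gas phase. The blind forecast of -45.0 kcal/mol for the reaction energy in electronic energy between the separate, relaxed molecules of the two sides at ωB97M-V/def2-TZVP//B3LYP-D3(BJ)/def2-SVP in the gas phase turned out 15.6 kcal/mol too high.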